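`O=[S:1]1(=O)[CH2:3][CH:9]=[CH:2][C:7](c2cccc(Cl)c2)=[CH:10][CH2:4]1`

Two methylene groups, C3 and C4, stand on the sulfonyl sulfur S1, which also bears two oxo oxygens. Each methylene has an alkene carbon as its other ring neighbour: C3 is bonded to C9, and C4 to C10. The seven-membered ring runs S1, C3, C9, C2, C7, C10, C4, with its double bonds drawn at C9-C2 and C7-C10. C7 carries an aryl group and no hydrogen, while C2, C9 and C10 each carry one hydrogen. The aryl group is a phenyl ring with a chlorine meta to the carbon attached to C7. The reaction as drawn is `O=[S:1]1(=O)[CH2:3][CH:9]=[CH:2][C:7](c2cccc(Cl)c2)=[CH:10][CH2:4]1>>O=[S:1]=O.Clc1cccc(/[C:7](=[CH:2]/[CH:9]=[CH2:3])[CH:10]=[CH2:4])c1`. As drawn, from left to right, this step is a cheletropic loss of sulfur dioxide from a 2,7-dihydrothiepine 1,1-dioxide to a hexa-1,3,5-triene whose middle double bond is cis along the chain. Two bonds break, C3-S1 and C4-S1, and the ring opens. S1 leaves with its two oxygens as `O=S=O`, bonded to no carbon. C9-C2 drops to a single bond, and C7-C10 drops to a single bond. C3-C9 rises to a double bond, as do C2-C7 and C10-C4. The organic product `[CH2:3]=[CH:9]/[CH:2]=[C:7](\[CH:10]=[CH2:4])c1cccc(Cl)c1` is an open chain of six carbons in the order C3, C9, C2, C7, C10, C4. Its new ends, C3 and C4, are terminal methylene carbons, each bearing two hydrogens and one double bond. Both barriers are electronic energies in the gas phase, counted from the reactant at its lowest located minimum, on geometries from B3LYP-D3(BJ)/def2-SVP. At B3LYP/def2-SVP this step's barrier is 18.5 kcal/mol, at B3LYP-D3(BJ)/def2-SVP 20.1 kcal/mol: a move by +1.6 kcal/mol. In its class, 109 steps computed alike, the same change comes to +1.6 kcal/mol in the median and to between +0.8 kcal/mol and +1.8 kcal/mol in eight of ten: this step lies inside that span. What carries over to a next step computed alike is the barrier at B3LYP/def2-SVP plus the class's median, with an allowance of 0.8 kcal/mol, as an estimate of the barrier at B3LYP-D3(BJ)/def2-SVP: the sum lay that near in eight of ten or more of the steps counted. Two distances for this step: 1.6 kcal/mol between its barriers at B3LYP/def2-SVP and at B3LYP-D3(BJ)/def2-SVP as they stand, 0.0 kcal/mol once the median is added (20.1 kcal/mol): the latter is within the allowance. This step is one of the 109 steps counted. With the geometries unchanged, a better level, ωB97M-V/def2-TZVP, gives this step a barrier of 37.3 kcal/mol.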